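`c1(cc(F)ccc1)CN(CCCOc1ccc2c(oc(cc2)=O)c1)C[C:2]#[CH:3].[N+:8](=[N:5]Cc1ccc(cc1)F)=[N-:7]`

The bonds that have to be made are C3-N7 and C2-N5, in the reaction `c1(cc(F)ccc1)CN(CCCOc1ccc2c(oc(cc2)=O)c1)C[C:2]#[CH:3].[N+:8](=[N:5]Cc1ccc(cc1)F)=[N-:7]>>c1(F)cccc(CN(CCCOc2ccc3ccc(=O)oc3c2)C[c:2]2[n:5]([n:8][n:7][cH:3]2)Cc2ccc(F)cc2)c1`. Nothing is drawn as a broken bond: C3-C2, N5-N8 and N8-N7 all remain as bonds of the product's ring. In kind, the step is a cycloaddition of an azide to a terminal alkyne that gives the 1,5-triazole. In the substrate, C3 bears a hydrogen, and C2 bears a methylene group attached to a tertiary amine nitrogen. That nitrogen also carries a fluorobenzyl group and a three-carbon chain linked through oxygen to the fused bicyclic lactone. In the fluorobenzyl azide, N5 bears the benzylic methylene group, N8 is the central nitrogen with the formal positive charge, and N7 is the terminal nitrogen with the formal negative charge. The product holds a five-membered ring of two carbons and three nitrogens. Its two methylene substituents stand on the adjacent ring atoms C2 and N5, while C3 keeps its hydrogen. Are the two new bonds equally long at the saddle point? The computed structure has C3-N7 measuring 2.13 Å and C2-N5 at 2.15 Å at the saddle point. Throughout, GFN2-xTB supplied the Wiberg bond orders and the charges. How far has each bond changed in this structure? The forming bonds appear as C3-N7 with a bond order of 0.28 in the transition structure and C2-N5 with a bond order of 0.23. Among the bonds present in the reactants, the same structure has C3-C2 with a bond order of 2.59, N5-N8 with a bond order of 1.48 and N8-N7 with a bond order of 2.04. Which partner gives up electrons in this structure? The substrate has given up electron density at the saddle point, and the fluorobenzyl azide has taken up electron density at the saddle point. How high is the step? For the energies, barriers count from the complex of the two partners, as gas-phase electronic energy. The neural network potential OrbMol v2 yielded the geometries and energies. The potential aims to copy ωB97M-V with def2-TZVPD. Energies and geometries both carry a correction from a small network taught on like steps at the potential's target DFT level. The computation finds a barrier that comes to 22.9 kcal/mol. And where does the step finish? For the drawn product, the calculation shows a -72.4 kcal/mol reaction energy, between the path's two minima. The barrier starts from one arrangement and conformer of the partners, and a lower one is not ruled out.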